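`C/[C:7](=[N:6]/[C-:2]=[NH2+])[NH:9]O`

The bonds change within a ring of five atoms at the saddle point: H9, N9, C7, N6 and C2. In the reactant `C/[C:7](=[N:6]/[C-:2]=[NH2+])[NH:9]O`, H9 is attached to N9, the nitrogen that also carries the hydroxyl group. N9 is joined to C7, which bears a methyl group and is drawn with a double bond to N6. N6 is joined in turn to C2, a carbon drawn with a formal negative charge next to a positively charged terminal nitrogen. In the product `C[C:7](/[N:6]=[CH:2]/N)=[N:9]\O`, the former H9 is attached to C2 and both formal charges are gone. The step is thus a hydrogen shift from nitrogen to carbon across the chain of N9, C7, N6 and C2. N9-H9 breaks and C2-H9 forms. C7-N9 rises to a double bond, C7-N6 drops to a single bond, C2-N6 rises to a double bond, and the bond from C2 to the terminal nitrogen drops to a single bond.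

The saddle point and the minima on both sides of it were optimised at B3LYP-D3(BJ)/def2-SVP in the gas phase; every other level enters as a single point on those geometries. Two questions are open. How high is the climb to the five-membered ring? How much does that number move when the level changes while the structures stay as they are?

As a convention for what comes next, energies are given in electronic energy at B3LYP-D3(BJ)/def2-SVP in the gas phase, unless something else is named, and a barrier is counted from the minimum at the reactant end of the path. For the hydrogen shift, with the saddle point and the minima on both sides kept as optimised at B3LYP-D3(BJ)/def2-SVP, the barrier in electronic energy above the minimum at the reactant end of the path in the gas phase comes to 4.5 kcal/mol at B3LYP/def2-SVP, 6.8 kcal/mol at ωB97M-V/def2-TZVP and 4.5 kcal/mol at B3LYP-D3(BJ)/def2-SVP.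

The reaction energies are a separate matter. The calculation gives a reaction energy of -35.1 kcal/mol in electronic energy between the minima at the two ends of the path at B3LYP-D3(BJ)/def2-SVP in the gas phase. Next to it stands a reaction energy of -35.2 kcal/mol in electronic energy between the minima at the two ends of the path at B3LYP/def2-SVP//B3LYP-D3(BJ)/def2-SVP in the gas phase. The third level gives a reaction energy of -34.0 kcal/mol in electronic energy between the minima at the two ends of the path at ωB97M-V/def2-TZVP//B3LYP-D3(BJ)/def2-SVP in the gas phase.

Now the shifts of the barrier against the level of the geometries. As for the dispersion term, at B3LYP-D3(BJ)/def2-SVP, in electronic energy, the D3(BJ) dispersion term moves the barrier, counted from the minimum at the reactant end of the path, by 0.0 kcal/mol, which counts as about the same. As for the other functional and basis set, going from B3LYP-D3(BJ)/def2-SVP to ωB97M-V/def2-TZVP//B3LYP-D3(BJ)/def2-SVP, in electronic energy in the gas phase, raises the barrier, counted from the minimum at the reactant end of the path, by 2.3 kcal/mol.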